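Two fluorines sit on the reacting atoms of this reaction: `F[C@@H:9]([CH:2]=[CH2:5])[CH2:8][C:1](F)=[CH2:6]>>F/[CH:9]=[CH:2]\[CH2:5][CH2:6][C:1](F)=[CH2:8]`. One is on C9, the saturated carbon that also carries the vinyl group of C2 and C5. The other is on C1, an alkene carbon that ends in the methylene C6. Between C9 and C1 sits C8, a plain methylene with no substituent.

Anyone pushing arrows on this drawing can see what has to move. C5-C6 forms and C9-C8 breaks. C2-C9 rises to a double bond, C8-C1 rises to a double bond, C5-C2 drops to a single bond and C1-C6 drops to a single bond. The diene `[CH2:5]=[CH:2][C@H:9](F)[CH2:8][C:1](=[CH2:6])F` becomes `[CH2:8]=[C:1](F)[CH2:6][CH2:5]/[CH:2]=[CH:9]\F`. In that product the fluorine on C9 sits on an alkene carbon next to C2, C1 keeps its fluorine with C8 as its new methylene end, and C5 and C6 are two linked methylene carbons in the chain. As drawn, from left to right, this step is a Cope rearrangement.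

From the structures alone one would expect the whole change to run in one stage. The forecaster pictured a central transition state. The forecaster reasoned that the fluorine on C9 would weaken C9-C8. It reasoned that this fluorine would also steady partial radical or cation character at C9. C9-C8 should therefore change before C5-C6. The forecaster judged the substitution light and expected a barrier to match.

A word on the figures: unless the sentence names something else, read every energy as electronic energy at B3LYP-D3(BJ)/def2-SVP in the gas phase and every barrier as measured from the minimum at the reactant end of the path. Likewise, by bond order is meant the Wiberg bond order in the IAO basis, by charge the IAO charge.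

Take C5-C6 and C9-C8 on the way up: the point at 25% of the stretch of the path in which the bonds change has an electronic energy at B3LYP-D3(BJ)/def2-SVP in the gas phase of 23.0 kcal/mol above the minimum at the reactant end of the path, with 2.29 Å for C5-C6 (bond order 0.18), 1.74 Å for C9-C8 (0.82).

Where does the transition state lie? The transition state is reached at 51% of the stretch of the path in which the bonds change. The blind forecast that the transition state would be central holds: early or late is judged here by the bond orders: on average the two forming and breaking bonds have come 50% of their way at the transition state (early under 40%, late over 60%), which makes it central; the place on the way, in per cent of the stretch, is a second measure.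

C5-C6 reaches half of its change at 51% of the stretch of the path in which the bonds change, and C9-C8 reaches half of its change at 51% of that stretch. The blind forecast that C9-C8 would change before C5-C6 along the path stays open: the calculation does not settle it. As for the course of the path, the forecast that the path would run in one stage holds: the path runs in one stage. In the calculation the six atoms C5, C2, C9, C8, C1 and C6 lie at the transition state roughly as in the chair form of cyclohexane.

How high is the climb? The calculation gives a barrier of 38.8 kcal/mol in electronic energy above the minimum at the reactant end of the path at ωB97M-V/def2-TZVP//B3LYP-D3(BJ)/def2-SVP in the gas phase. On the path's own energies it comes to a barrier of 33.5 kcal/mol in electronic energy above the minimum at the reactant end of the path at B3LYP-D3(BJ)/def2-SVP in the gas phase. The blind forecast of 32.0 kcal/mol for the barrier in electronic energy above the minimum at the reactant end of the path at B3LYP-D3(BJ)/def2-SVP in the gas phase proved 1.5 kcal/mol too low, which counts as a hit.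

Beyond the saddle point, look at C5-C6 and C9-C8 once more: the point at 98% of the stretch of the path in which the bonds change has an electronic energy at B3LYP-D3(BJ)/def2-SVP in the gas phase of 11.5 kcal/mol above the minimum at the reactant end of the path, with 1.60 Å for C5-C6 (bond order 0.93), 2.52 Å for C9-C8 (0.06).

The point at 98% of that stretch is not the path's end: its energy stands 13.4 kcal/mol above the minimum at the product end of the path. The step as a whole has a reaction energy that comes to -1.9 kcal/mol in electronic energy between the minima at the two ends of the path at B3LYP-D3(BJ)/def2-SVP in the gas phase.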